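`C/[CH:6]=[CH:7]\N.C=[C:5](C)[O:2]C`

What does one methyl group on C5 do to a step that makes and breaks bonds at that very atom? The methyl member is the reaction `C/[CH:6]=[CH:7]\N.C=[C:5](C)[O:2]C>>C=[C:5](C)[CH:6](C)[CH:7](N)[O:2]C`, and the hydrogen member is the reaction `C/[CH:6]=[CH:7]\N.C=[CH:5][O:2]C>>C=[CH:5][CH:6](C)[CH:7](N)[O:2]C`. The molecule `C/C=C\N` takes part in both. The one change lies in its partner: `C=[C:5](C)[O:2]C` carries a methyl group on C5, and `C=COC` carries hydrogen there.

Read the drawn structures with care. C5-C6 forms and C5-O2 breaks, both at the atom that holds the varied group. O2-C7 forms as well, and C7-C6 drops to a single bond. At the transition state, C5, C6, C7 and O2 make a ring of four atoms.

Three things have to be known. How high is each barrier? How far has each bond come? What charge sits on the reacting atoms?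

The barrier comes up for checking straight away, and here energies are given in electronic energy at ωB97M-V/def2-TZVP//B3LYP-D3(BJ)/def2-SVP in the gas phase, unless something else is named, and a barrier is counted from the complex of the two partners. In the calculation, from the hydrogen member to the methyl member the barrier in electronic energy above the complex of the two partners at ωB97M-V/def2-TZVP//B3LYP-D3(BJ)/def2-SVP in the gas phase goes up by 7.0 kcal/mol, from 53.8 kcal/mol to 60.8 kcal/mol.

A barrier is one number for the whole step. The bonds have to be examined one at a time, and the charges are IAO charges and the bond orders are of Wiberg's kind, in the IAO basis, at B3LYP-D3(BJ)/def2-SVP. Start at C5, where the group sits: do its two changing bonds differ between the members? The optimised structures answer that the two members are about the same in the share of its change in bond order that C5-C6 has made, the share of its change in bond order that C5-O2 has made and the charge on C6, all at the transition state. Which of those two bonds has come further within each member? At the transition state of the methyl member, C5-C6 is further along than C5-O2, and at the transition state of the hydrogen member, C5-O2 is less advanced than C5-C6.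

Now the remaining new bond, O2-C7, whose oxygen starts out on C5. How far has it come? The share of its change in bond order that O2-C7 has made at the transition state of the methyl member, 21%, is smaller than that at the transition state of the hydrogen member, 27%. Set beside C5-C6 in each member, C5-C6 is further along than O2-C7 at the transition state of the methyl member, and at the transition state of the hydrogen member, C5-C6 is further along than O2-C7. Beside the breaking bond, C5-O2 is further along than O2-C7 at the transition state of the methyl member. And where on the path do these structures stand? Here the transition state is central in both members.

What of the charges? At the substituted atom, the charge on C5 at the transition state of the hydrogen member, 0.06 e, is more negative than that at the transition state of the methyl member, 0.19 e. At C7 the hydrogen member shows a charge of 0.11 e on C7 at the transition state of the hydrogen member, and the methyl member shows a charge of 0.13 e on C7 at the transition state of the methyl member.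

Where does the step end? The calculation places the reaction energy in electronic energy between the minima at the two ends of the path at ωB97M-V/def2-TZVP//B3LYP-D3(BJ)/def2-SVP in the gas phase for the methyl member, -12.1 kcal/mol, is higher than that for the hydrogen member, -19.2 kcal/mol.

One atom remains, the oxygen that moves from C5 to C7. For O2, the charge on O2 at the transition state of the methyl member, -0.50 e, is more negative than that at the transition state of the hydrogen member, -0.46 e. Does the charge on O2 at the transition state go along with the barrier in this pair?

In this pair the lower barrier in electronic energy above the complex of the two partners at ωB97M-V/def2-TZVP//B3LYP-D3(BJ)/def2-SVP in the gas phase goes with the less negative charge on O2 at the transition state.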